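Begin at the reactant end of the path, before any bond has started to change. Two separate molecules lie in front of you, and this is the step as drawn: `CC(=O)[N-:4]/[N+:1](C)=[N:7]/C.C[C:6]#[CH:3]>>CC(=O)[N:4]1[N:1](C)[N:7](C)[CH:3]=[C:6]1C`. The step drawn here, read from left to right, is a 1,3-dipolar cycloaddition of an azimine to an alkyne.

What do you see in the left-hand molecule? A chain of three nitrogens, N4, N1 and N7, in that order. N4 carries the acetyl group, whose carbonyl carbon is bonded straight to it, and N4 also has the formal negative charge. N1, the middle atom, carries a methyl group and the formal positive charge. N7 carries a methyl group as well and is joined to N1 by a double bond. And the partner? Propyne, three carbons in a row. C3 is the terminal alkyne carbon with its one hydrogen, C6 is the inner alkyne carbon and bears a methyl group, and a triple bond joins the two.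

Now read across to the right-hand side. Which new bonds do you find there? Two of them. N7-C3 forms, and it ties the methyl-bearing end nitrogen to the hydrogen-bearing alkyne carbon. N4-C6 forms, and it ties the acetyl-bearing end nitrogen to the methyl-bearing alkyne carbon. Does anything break outright? Nothing is drawn as breaking. N7-N1 drops to a single bond, and C3-C6 goes from a triple to a double bond. The link between N4 and N1 is drawn single on both sides. The formal charges of the left-hand side are gone on the right.

What do you hold at the product end? A ring of five atoms, N4, N1, N7, C3 and C6, with three nitrogens in a row and one carbon-carbon double bond. Walk round it and name what each atom carries: the acetyl group on N4, a methyl group on N1, a methyl group on N7, a hydrogen on C3, a methyl group on C6. The acetyl group and the methyl group on C6 stand on neighbouring ring atoms, and the methyl group on N7 stands next to the hydrogen on C3.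

How far a bond has come means the share that it has made of its change in Wiberg bond order between the path's two ends; energies are electronic, at B3LYP-D3(BJ)/def2-SVP, in the gas phase, counted from the complex of the two partners. 14.0 kcal/mol is the barrier, -51.1 kcal/mol the reaction energy. At the saddle point N7-C3 measures 2.09 Å (bond order 0.36) and N4-C6 measures 2.28 Å (bond order 0.25). There the two forming bonds have come 29% of their way on the mean; in its class, 158 steps computed alike, the median is 30% and eight of ten lie between 28% and 32%: this step lies at the lower edge of that span, within a point of its end. Of these steps the half with a reaction energy of -51.5 kcal/mol or under has its saddle points at a median of 29%, the other half at 30%: within a point of each other: in this class the two halves do not part; this step is of the less downhill half. Three classes computed alike, in the order of their median reaction energies, each with that median and with the median of how far the bonds have come at its saddle points: this step's class, 158 steps: -51.5 kcal/mol, 30%; a retro-Diels-Alder loss of an alkene from a bicyclooctadiene to an arene, 43 steps: -10.3 kcal/mol, 50%; a [2+2] cycloreversion of a cyclobutanone to a ketene and an alkene, 32 steps: +22.7 kcal/mol, 52%. In this step's class the bonds have come within 2 points of the class's median in eight of ten or more of the steps: so much to allow for on a next step of the class.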